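`C[C@H]1[O:1][C:4](=O)[CH:9]=[CH:5]1`

A: Two bonds carry the change. O1-C5 forms and O1-C4 breaks. O1 leaves the carbonyl carbon C4 and attaches itself to the alkene carbon C5.

B: Let me read that off the structures. The reactant is `C[C@H]1[O:1][C:4](=O)[CH:9]=[CH:5]1`, a ring of five atoms in which O1 is joined to C4 and to the carbon that bears the methyl group. What becomes of the rest of the ring?

A: In the product `C[C@H]1[O:1][C@H:5]1[CH:9]=[C:4]=O`, O1, C5 and the methyl-bearing carbon make a ring of three atoms. C9-C5 drops to a single bond. C4-C9 rises to a double bond, so C4 ends with two double bonds, one of them to its own oxygen.

B: And at the saddle point?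

A: There the reacting atoms O1, C4, C9 and C5 form a ring of four atoms. The saddle point and the minima on both sides were optimised at B3LYP-D3(BJ)/def2-SVP, and every other level is a single point on those geometries.

B: Then two things are open. How high is the barrier, and how does the number move when the level changes?

A: A convention comes before any number: energies are given in electronic energy at B3LYP-D3(BJ)/def2-SVP in the gas phase, unless something else is named, and a barrier is counted from the minimum at the reactant end of the path.

B: Start with the shifts. What does leaving out the dispersion term do?

A: The calculation gives a direct reply: in electronic energy in the gas phase, the change from B3LYP-D3(BJ)/def2-SVP to B3LYP/def2-SVP//B3LYP-D3(BJ)/def2-SVP moves the barrier, counted from the minimum at the reactant end of the path, by 0.2 kcal/mol, which counts as about the same.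

B: Next level, with another basis set as well?

A: According to the calculation, in electronic energy in the gas phase, the change from B3LYP-D3(BJ)/def2-SVP to M06-2X/def2-TZVP//B3LYP-D3(BJ)/def2-SVP raises the barrier, counted from the minimum at the reactant end of the path, by 6.1 kcal/mol.

B: And the remaining one?

A: Here the calculation finds that in electronic energy in the gas phase, the change from B3LYP-D3(BJ)/def2-SVP to ωB97M-V/def2-TZVP//B3LYP-D3(BJ)/def2-SVP raises the barrier, counted from the minimum at the reactant end of the path, by 2.8 kcal/mol.

B: Now the barriers themselves, in the same order of levels.

A: The calculation finds that, with the saddle point and the minima on both sides kept as optimised at B3LYP-D3(BJ)/def2-SVP, the barrier in electronic energy above the minimum at the reactant end of the path in the gas phase comes to 74.7 kcal/mol at B3LYP-D3(BJ)/def2-SVP, 74.9 kcal/mol at B3LYP/def2-SVP, 80.8 kcal/mol at M06-2X/def2-TZVP and 77.4 kcal/mol at ωB97M-V/def2-TZVP.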